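We begin at the reactant end of the path, with the two molecules as you find them on the page. Here is the reaction as drawn: `C[Si](C)(C)C[N+:3]#[C-:7].Cl[c:5]1[n:11][n:9][c:2](Cl)[n:8][n:4]1>>C[Si](C)(C)C/[N:3]=[C:7]1\[C@@:5]2(Cl)[N:11]=[N:9][C@:2]1(Cl)[N:8]=[N:4]2`. On the left you have `[C-:7]#[N+:3]C[Si](C)(C)C`: its terminal carbon C7 is triply bonded to N3, and N3 carries a methylene group that leads on to the trimethylsilyl group. Beside it you have `Cl[c:5]1[n:11][n:9][c:2](Cl)[n:8][n:4]1`, a six-membered ring of four nitrogens and two carbons, in which C5 and C2 stand opposite each other and each bears a chlorine.

The step drawn here, read from left to right, is a [4+1] cycloaddition of an isocyanide to a 1,2,4,5-tetrazine.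

Now read off what the drawing demands of you. Two bonds form, C7-C5 and C7-C2, and both of them end at C7. The product is `C[Si](C)(C)CN=C1[C@]2(Cl)N=N[C@@]1(Cl)N=N2`: C7 bridges C5 and C2, and each of those two ring carbons keeps its chlorine. In the drawing, N4-N8 rises to a double bond and N9-N11 rises to a double bond, while C5-N4, C5-N11, N8-C2 and C2-N9 each drop to a single bond. C7-N3 is drawn double in the product.

Let me fix two conventions for you here. Before we walk the path, unless the sentence names something else, read every energy as electronic energy at B3LYP-D3(BJ)/def2-SVP in the gas phase and every barrier as measured from the complex of the two partners. Also, the bond orders are of Wiberg's kind, in the IAO basis.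

So, where does the transition state lie? In the calculation, the transition state lies at 36% of the stretch of the path in which the bonds change.

And how high is it? The calculation gives a 17.0 kcal/mol barrier in electronic energy above the complex of the two partners at B3LYP-D3(BJ)/def2-SVP in the gas phase. Recomputed, the climb comes out as an 18.6 kcal/mol barrier in electronic energy above the complex of the two partners at ωB97M-V/def2-TZVP//B3LYP-D3(BJ)/def2-SVP in the gas phase.

How far have the two new bonds got at that saddle point? At the transition state the two forming bonds stand, on average, at 45% of their change in bond order; under 40% counts as early and over 60% as late, so it is central; the per cent of the stretch measures something else, the place on the way.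

Do C7-C5 and C7-C2 change together, or one after the other? Along the path C7-C5 and C7-C2 change together. At the transition state, C7-C5 and C7-C2 are about equally far along. C7-C5 reaches half of its change at 37% of the stretch of the path in which the bonds change, and C7-C2 reaches half of its change at 38% of that stretch. The path has a single stage.

Now put your finger on C7-C5 and C7-C2. Once 50% of the stretch of the path in which the bonds change lies behind, the electronic energy at B3LYP-D3(BJ)/def2-SVP in the gas phase has come to 13.0 kcal/mol above the complex of the two partners; C7-C5 measures 1.75 Å (bond order 0.65), C7-C2 measures 1.76 Å (0.63).

Keep that finger on the same pair at C7, and read C7-C5 and C7-C2 once more. Once 100% of that stretch lies behind, the energy has come to 6.7 kcal/mol; C7-C5 measures 1.61 Å (bond order 0.79), C7-C2 measures 1.59 Å (0.81).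

Note that at 100% of that stretch the path is not yet at its end: the energy there lies 3.6 kcal/mol above the minimum at the product end of the path. The calculation finds a 3.1 kcal/mol reaction energy in electronic energy between the minima at the two ends of the path at B3LYP-D3(BJ)/def2-SVP in the gas phase.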